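In `CC(=O)/[C:8]([CH:5]=[CH2:2])=[CH:6]/[CH:7]=[CH:3]\[C:11](C)=[CH2:4]>>CC(=O)[C:8]1=[CH:5]/[CH2:2][CH2:4]\[C:11](C)=[CH:3]/[CH:7]=[CH:6]\1` one sigma bond has to be made, C2-C4, and no bond is broken outright. The double bonds shift along the chain instead: C2-C5, C8-C6, C7-C3 and C11-C4 each drop to a single bond, while C5-C8, C6-C7 and C3-C11 each rise to a double bond. C2 and C4 are the methylene ends of the chain, so the new bond joins its two termini. The product `CC(=O)[C:8]1=[CH:5]/[CH2:2][CH2:4]\[C:11](C)=[CH:3]/[CH:7]=[CH:6]\1` is an eight-membered ring. An acetyl group stands on C8 and a methyl group on C11; C2 and C4 carry neither group. How close do the two termini come at the transition state? Where does that structure lie between reactant and product? How high is the climb, and where does the step end?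

The step drawn here, read from left to right, is an 8 pi electrocyclic ring closure of an octatetraene. The overall barrier would be counted from the lowest conformer of the tetraene; the reactant end of the computed path is a coiled form of the chain that lies above that conformer, so a height counted from that end is smaller and is not the overall barrier of the reaction.

The calculation places C2-C4 at 2.37 Å at the transition state, and the closed ring has C2-C4 at 1.53 Å at the product end of the path. The charges are IAO charges and the bond orders are of Wiberg's kind, in the IAO basis, at B3LYP-D3(BJ)/def2-SVP. How far has the new bond come? C2-C4 has covered 22% of the way to its product bond order at the transition state, with a bond order of 0.27 for C2-C4. What has happened meanwhile along the chain? Of the bonds drawn double in the reactant, the optimised structure shows a bond order of 1.59 for C2-C5 and a bond order of 1.44 for C8-C6. Next to them stand a bond order of 1.51 for C7-C3 and a bond order of 1.54 for C11-C4. The bonds drawn single in the reactant show a bond order of 1.27 for C5-C8, a bond order of 1.35 for C6-C7 and a bond order of 1.29 for C3-C11. What charge do the two methylene ends carry as they meet? The calculation assigns C2 with a charge of -0.25 e at the reactant end of the path and C4 with a charge of -0.26 e. Next come C2 with a charge of -0.24 e at the transition state and C4 with a charge of -0.24 e. Where, then, does this structure stand on the way from reactant to product? The transition state is early.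

How high is the climb? Energies are given in enthalpy at ωB97M-V/def2-TZVP//B3LYP-D3(BJ)/def2-SVP in the gas phase and a barrier is counted from the minimum at the reactant end of the path, unless something else is named. The climb comes out as a barrier of 4.2 kcal/mol at ωB97M-V/def2-TZVP//B3LYP-D3(BJ)/def2-SVP in the gas phase, in enthalpy, above the minimum at the reactant end of the path. Where does the step end? The ring closure comes out with a -26.2 kcal/mol reaction energy at ωB97M-V/def2-TZVP//B3LYP-D3(BJ)/def2-SVP in the gas phase, in enthalpy, between the minima at the two ends of the path.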